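Isopropyl member: `CC(C)[C:9]1=[C:6](Cl)[C:3](=[O:5])[C:1](=[O:2])[O:4]1>>CC(C)[C:9]([C:6](Cl)=[C:3]=[O:5])=[O:4].[C-:1]#[O+:2]`

4-chlorophenyl member: `Clc1ccc([C:9]2=[C:6](Cl)[C:3](=[O:5])[C:1](=[O:2])[O:4]2)cc1>>[O+:2]#[C-:1].Clc1ccc([C:9](=[O:4])[C:6](Cl)=[C:3]=[O:5])cc1`

Each of the two reactions drawn here, read from left to right, is a loss of carbon monoxide from a furan-2,3-dione to an alpha-oxoketene.

One group is swapped: C9 carries an isopropyl group in the isopropyl member and a 4-chlorophenyl group in the 4-chlorophenyl member. The rest of the drawing is identical, so the atom labels and bond changes are the same in both reactions.

Each reactant is a five-membered ring of four carbons and one oxygen. Walking round it: O4 is bonded to C9, C9 is double-bonded to C6, and C6 bears a chlorine. C6 is bonded to C3, which carries the carbonyl oxygen O5. C3 is bonded to C1, which carries the carbonyl oxygen O2, and C1 closes the ring back to O4.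

Two bonds break, O4-C1 and C1-C3, and that takes C1 out of the ring with O2 as carbon monoxide. No bond forms between atoms that were unbonded in the reactant. The C1-O2 bond rises to a triple bond, and the remaining chain rearranges: O4-C9 rises to a double bond, C3-C6 rises to a double bond and C6-C9 drops to a single bond.

The changed group sits on C9, an atom whose bonds to O4 and C6 both change order. C9 is next to O4, one end of a breaking bond. The bond from C9 to the group itself stays intact.

Carbon monoxide is one product. The other is an open-chain alpha-oxoketene: C3 is the ketene carbon between O5 and C6, C6 keeps its chlorine, and C9 is a ketone carbon bearing O4 and the changed group.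

The energies in both media rest on the geometries optimised in the gas phase; the barriers are given in electronic energy, all of them at B3LYP-D3(BJ)/def2-SVP; for either member a barrier is the height above the reactant at its lowest located minimum; two barriers that lie 1.0 kcal/mol or less apart count as too close to call.

In the gas phase, the isopropyl member has a barrier of 30.7 kcal/mol and the 4-chlorophenyl member one of 35.3 kcal/mol, a gap of 4.6 kcal/mol with the isopropyl member as the lower.

In a conductor-like polarizable continuum model of acetonitrile the barrier is 34.2 kcal/mol for the isopropyl member and 38.2 kcal/mol for the 4-chlorophenyl member: the isopropyl member has the lower barrier, by 4.0 kcal/mol.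

Set against the gas phase, the conductor-like model of acetonitrile moves the isopropyl member's barrier by +3.5 kcal/mol and the 4-chlorophenyl member's by +2.9 kcal/mol; with its sign, as the 4-chlorophenyl member's barrier less the isopropyl member's, the gap reads +4.6 kcal/mol and then +4.0 kcal/mol: a move of 0.6 kcal/mol.

Among 345 counted pairs that 238 reactions of the class form, the median size of a barrier's move is 3.0 kcal/mol, that of a gap's move 0.4 kcal/mol; 0.9 kcal/mol or less is the move of eight gaps in ten; 196 of the pairs have a gap that is called in the gas phase: in the conductor-like model of acetonitrile the order is kept in 183 of these, turned round in none and too close to call in 13; this pair is one of those counted.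

With a further pair of the class in view, the estimate of the gap in the conductor-like model of acetonitrile is the gap in the gas phase, to within 0.9 kcal/mol in eight cases of ten; a single barrier is another matter: its median move, 3.0 kcal/mol, is at least twice the gap's, 0.4 kcal/mol; how true the continuum model is lies outside these numbers.

Worked on this pair: a move of 0.6 kcal/mol, within the allowance of 0.9 kcal/mol; the pair's order holds: the isopropyl member has the lower barrier in the gas phase and in the conductor-like model of acetonitrile.

How often such an estimate holds was counted on some computed cases of the class; for further cases it may hold less often.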